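The forecaster pictured the step as a loss of carbon dioxide coupled to ring closure. The drawn structures say what has to happen. In `O=[C:3]([OH:8])[C:4](O)(O)C[CH:1]=[O:6]` the carboxyl carbon C3 is bonded to C4, which bears two hydroxyl groups, and a methylene group links C4 to the aldehyde carbon C1. The products are `O[C:4]1(O)C[CH:1]1[OH:6]`, whose ring has three members, and `O=[C:3]=[O:8]`. C4-C3 breaks, C4-C1 forms, O8-H8 breaks and O6-H8 forms.

The forecaster reasoned that the acid proton would travel through a cyclic array of the reacting atoms, and that shifts of this type should demand a large activation. It reasoned further that the closing of the small ring should add to the cost, since the new carbon-carbon bond would have to form at a sharply bent angle while the carboxyl group was still partly attached. In the forecaster's view the geometry wanted by the proton transfer would compete with the geometry wanted by the ring closure. The barrier was therefore expected to lie above that of comparable shifts that close no small ring. For C4-C3 the forecaster expected a clearly stretched bond at the saddle point, because it thought the departure of carbon dioxide to be the driving distortion. The proton was expected to sit between the two oxygens, since the forecaster judged oxygen-to-oxygen shifts to be almost symmetric at the saddle. With the breaking bonds roughly midway and the ring only partly closed, the saddle should lie near the middle of the path.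

The optimised saddle point has the reacting atoms in a ring of six, and it carries a single imaginary frequency of 690i cm-1. The carbon-carbon bond that is given up starts from a C4-C3 distance of 1.56 Å at the reactant end of the path, and the saddle point shows a C4-C3 distance of 2.13 Å at the transition state. On this length, the forecast of 2.05 Å for C4-C3 came out 0.08 Å too short, which counts as a hit. The new carbon-carbon contact stands at a C4-C1 distance of 2.08 Å. The proton leaves an O8-H8 distance of 1.00 Å at the reactant end of the path. At the saddle the calculation places it at an O8-H8 distance of 1.32 Å at the transition state and an O6-H8 distance of 1.11 Å. The forecast of 1.25 Å for O6-H8 came out 0.14 Å too long, which counts as a hit.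

How far has each bond come? A convention is needed here: by bond order is meant the Wiberg bond order in the IAO basis, by charge the IAO charge, at B3LYP-D3(BJ)/def2-SVP. For the breaking carbon-carbon bond, C4-C3 has made 55% of its change in bond order at the transition state, and for the closing one, C4-C1 has made 26% of its change in bond order. For the proton's two bonds, O8-H8 has made 54% of its change in bond order and O6-H8 has made 55% of its change in bond order. Over the whole set, the four forming and breaking bonds have made 48% of their change in bond order on average. As to where the saddle lies, the blind forecast that the transition state would be central holds: the saddle point is central. In addition, the path has a single stage.

The energies remain, and their convention comes with them: unless something else is named, an energy here is an electronic energy at ωB97M-V/def2-TZVP on geometries from B3LYP-D3(BJ)/def2-SVP in the gas phase, and a barrier is counted from the minimum at the reactant end of the path. Across the step the calculation gives a 12.1 kcal/mol reaction energy in electronic energy between the minima at the two ends of the path at ωB97M-V/def2-TZVP//B3LYP-D3(BJ)/def2-SVP in the gas phase. The climb to the saddle point comes out as a 58.7 kcal/mol barrier in electronic energy above the minimum at the reactant end of the path at ωB97M-V/def2-TZVP//B3LYP-D3(BJ)/def2-SVP in the gas phase. Concerning that height, the blind forecast of 41.0 kcal/mol for the barrier in electronic energy above the minimum at the reactant end of the path at ωB97M-V/def2-TZVP//B3LYP-D3(BJ)/def2-SVP in the gas phase came out 17.7 kcal/mol too low.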